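For the step `CO[C@@H:8]1[C:3](=O)[CH:9]=[C:2]1OC(C)=O>>CO/[CH:8]=[C:2](\OC(C)=O)[CH:9]=[C:3]=O`, what happens to the bonds along the path, where does the transition state lie, and how high is the barrier?

The reactant `CO[C@@H:8]1[C:3](=O)[CH:9]=[C:2]1OC(C)=O` holds a four-membered ring. C8 carries the methoxy group and one hydrogen. Its neighbour C3 is the carbonyl carbon of the ring. Its other neighbour C2 carries the acetoxy group and is doubly bonded to C9, and C9 carries one hydrogen and is joined to C3. The drawn product `CO/[CH:8]=[C:2](/[CH:9]=[C:3]=O)OC(C)=O` holds no ring. Its chain runs from C8 through C2 and C9 to C3, and C3 keeps its oxygen. The methoxy and acetoxy groups stay on their carbons in both structures.

The step drawn here, read from left to right, is an electrocyclic ring opening of a cyclobutenone to a vinylketene.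

Setting the two structures side by side gives the bond changes. C3-C8 breaks. C2-C8 rises to a double bond, C3-C9 rises to a double bond, and C9-C2 drops to a single bond.

The forecaster reasoned from the structures alone. The forecaster expected the stretching of C3-C8 to turn the two ends of that bond in a conrotatory sense. The forecaster inferred from the drawn product that the methoxy group would rotate outward as the bond broke. The forecaster argued that the oxygen of the methoxy group would stabilise the developing p orbital on C8. The acetoxy group on C2 should have only a mild effect. The forecaster thought that the loss of a strong carbon-carbon sigma bond would resist the step, and it reasoned that the outward donor would bring the barrier down. The forecaster pictured the ends of the bond partway through their rotation at the transition state, and it concluded that the transition state would be central. Bond breaking, rotation and the shift of the pi bonds should be coupled in one smooth motion, so the forecaster expected one stage through one transition state.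

The calculation now takes over from the structures. For the bonds, the bond orders are of Wiberg's kind, in the IAO basis and the charges are IAO charges. For the energies, energies are given in electronic energy at B3LYP-D3(BJ)/def2-SVP in the gas phase, unless something else is named, and a barrier is counted from the minimum at the reactant end of the path.

Where does the transition state lie? The transition state lies at 50% of the stretch of the path in which the bonds change. The thing to look at in the molecule there is C3-C8, the bond that breaks. At 50% of the stretch of the path in which the bonds change the electronic energy at B3LYP-D3(BJ)/def2-SVP in the gas phase is 20.3 kcal/mol above the minimum at the reactant end of the path, with C3-C8 at 2.12 Å (bond order 0.39). How far has that bond come? C3-C8 reaches half of its change at 47% of the stretch of the path in which the bonds change. As to the position of the saddle point on the path, the blind forecast that the transition state would be central holds: judged by how far the bond changes have come, the transition state is central.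

How high is the climb to that saddle point? The calculation sets it at a barrier of 20.3 kcal/mol in electronic energy above the minimum at the reactant end of the path at B3LYP-D3(BJ)/def2-SVP in the gas phase. Beside it stands a barrier of 25.1 kcal/mol in electronic energy above the minimum at the reactant end of the path at ωB97M-V/def2-TZVP//B3LYP-D3(BJ)/def2-SVP in the gas phase. On the height, the blind forecast of 26.0 kcal/mol for the barrier in electronic energy above the minimum at the reactant end of the path at B3LYP-D3(BJ)/def2-SVP in the gas phase came out 5.7 kcal/mol too high.

The bond to look at next in the molecule is still C3-C8. At 99% of the stretch of the path in which the bonds change the electronic energy at B3LYP-D3(BJ)/def2-SVP in the gas phase is 8.7 kcal/mol above the minimum at the reactant end of the path, with C3-C8 at 2.62 Å (bond order 0.08). The point at 99% of that stretch is not the path's end: its energy stands 9.4 kcal/mol above the minimum at the product end of the path. The step as a whole has a reaction energy of -0.7 kcal/mol in electronic energy between the minima at the two ends of the path at B3LYP-D3(BJ)/def2-SVP in the gas phase. The blind forecast that the path would run in one stage holds: the path has a single stage. This step's reaction energy is better taken from ωB97M-V/def2-TZVP, which on the same geometries gives +2.7 kcal/mol. In electronic energy the path therefore ends above its start, not below.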